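The phenylsulfonyl member: `O=S(=O)(c1ccccc1)[CH:6]=[N+:2]=[N-:7].N#CC[C:5]#[CH:4]>>N#CC[C:5]1=[CH:4][N:7]=[N:2][C@H:6]1S(=O)(=O)c1ccccc1`

The hydrogen member: `[CH2:6]=[N+:2]=[N-:7].N#CC[C:5]#[CH:4]>>N#CC[C:5]1=[CH:4][N:7]=[N:2][CH2:6]1`

The two reactions shown share their class: either one, taken from left to right as drawn, is a 1,3-dipolar cycloaddition of a diazo compound to an alkyne.

A single group separates the two reactions: on C6, the phenylsulfonyl member carries a phenylsulfonyl group, bound through sulfur, where the hydrogen member carries a hydrogen. On the left-hand side of each stand a diazo compound and the alkyne. In the diazo compound, C6 is double-bonded to N2 and N2 is double-bonded to N7, with a formal plus charge on N2 and a formal minus charge on N7. C6 also holds one hydrogen beside the group that varies. The alkyne has a triple bond between C5 and C4, a hydrogen on C4 and a cyanomethyl group on C5. On the right-hand side of each stands one molecule, built on a five-membered ring of C6, C5, C4, N7 and N2. Two bonds form, C6-C5 and N7-C4, and these close the ring. C6-N2 drops to a single bond, and C5-C4 drops to a double bond. As drawn, no bond is gone; the formal charges on N2 and N7 are. The changed group sits on C6 on both sides, directly on an atom whose bonds change. On the right-hand side, N7 and C4, the atoms of the other new bond, lie two bonds away from C6.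

Two reaction energies within 1.0 kcal/mol of each other are too close to call; otherwise the more negative one is named as the lower; one definition serves both members: right-hand side less left-hand side, taken between the separate, relaxed molecules of the two sides; the reaction energies compared are electronic ones, from the single level B3LYP-D3(BJ)/def2-SVP; the same structures, those optimised in the gas phase, are used in both media. For the reaction energy in the gas phase the calculation returns -60.8 kcal/mol for the phenylsulfonyl member and -55.9 kcal/mol for the hydrogen member; the difference comes to 4.9 kcal/mol, and the lower value belongs to the phenylsulfonyl member. The reaction energies in a conductor-like polarizable continuum model of toluene are -60.2 kcal/mol (the phenylsulfonyl member) and -57.1 kcal/mol (the hydrogen member), so that the phenylsulfonyl member lies 3.1 kcal/mol lower. The difference, the hydrogen member's reaction energy less the phenylsulfonyl member's, is itself a reaction energy: that of a formal exchange, the hydrogen member's reaction run forwards and the phenylsulfonyl member's run backwards. As the medium changes, the phenylsulfonyl member's reaction energy shifts by +0.6 kcal/mol, the hydrogen member's by -1.2 kcal/mol; that takes the difference from +4.9 kcal/mol to +3.1 kcal/mol: a change of 1.8 kcal/mol. In this class, where 329 pairs of 315 reactions are counted, the median sizes are 0.5 kcal/mol for the shift of a reaction energy and 0.3 kcal/mol for the change of a difference; in eight pairs out of ten the change stays at 0.8 kcal/mol or less; of 261 pairs with a lower member in the gas phase, that member is still the lower in the conductor-like model of toluene in 241, the other one in none, and the call is too close in 20; this pair is part of that count. Looking ahead to the next pair of this class, no correction is applied: the difference in the gas phase is taken over in the conductor-like model of toluene, and eight times out of ten that misses by 0.8 kcal/mol or less; of the 261 ranked pairs the ranking survives in 241; for a single reaction energy the median shift is 0.5 kcal/mol, above the difference's 0.3 kcal/mol yet under two times that; what is measured is the change of medium, not the error of the continuum model. The rule, applied to this pair, misses by 1.8 kcal/mol, outside the 0.8 kcal/mol allowed; the phenylsulfonyl member stays the lower member, in the gas phase and in the conductor-like model of toluene.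

How often such an estimate holds was counted on some computed cases of the class; for further cases it may hold less often.

With the geometries unchanged, a better level, ωB97M-V/def2-TZVP, gives gas-phase reaction energies of -58.2 kcal/mol for the phenylsulfonyl member and -57.9 kcal/mol for the hydrogen member. By those values the two reaction energies are too close to rank. In toluene, by the same solvent shifts as above, they become -57.6 kcal/mol for the phenylsulfonyl member and -59.1 kcal/mol for the hydrogen member, so there the hydrogen member has the lower reaction energy, the reverse of the order found above.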